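`NC(=O)[CH:10]=[CH2:3].Fc1ccc([C:8](=[O:5])[O:7][OH:6])cc1>>NC(=O)[C@H:10]1[CH2:3][O:6]1.Fc1ccc([C:8]([OH:5])=[O:7])cc1`

`[CH2:3]=[CH2:10].Fc1ccc([C:8](=[O:5])[O:7][OH:6])cc1>>[CH2:3]1[CH2:10][O:6]1.Fc1ccc([C:8]([OH:5])=[O:7])cc1`

The two reactions drawn here belong to one class: read from left to right, each is an epoxidation of an alkene by a peracid (the Prilezhaev reaction).

The oxidant is the same in both reactions: para-fluoroperbenzoic acid, a benzene ring that bears a fluorine atom and, para to it, the peracid group. In that group C8 is double-bonded to O5 and single-bonded to O7, O7 is joined to O6, and O6 carries H6. The bond changes are also the same in both reactions. The bonds O6-H6 and O6-O7 break. The bonds C3-O6, C10-O6 and H6-O5 form. C3-C10 drops to a single bond. C8-O5 drops to a single bond, and O7-C8 rises to a double bond.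

The alkene of the carbamoyl member is acrylamide, and the alkene of the hydrogen member is ethene. In each, C3 is a methylene end double-bonded to C10. The one group that is changed stands on C10: a carbamoyl group in the carbamoyl member, a hydrogen atom in the hydrogen member. C10 is itself a reacting atom, and it gains the new bond to O6. Each reaction gives two products. The peracid ends as para-fluorobenzoic acid. The alkene ends as an epoxide, a three-membered ring of two carbons and one oxygen. The hydrogen member gives the parent epoxide, oxirane, and the carbamoyl member gives the epoxide with the carbamoyl group on C10.

For either member a barrier is the height above the separated molecules; both media are asked on one set of geometries, optimised in the gas phase; the kind of energy and the level stay the same throughout: electronic energy, at B3LYP-D3(BJ)/def2-SVP; at 1.0 kcal/mol or less a gap counts as too close to call. In the gas phase one finds a barrier of 13.1 kcal/mol for the carbamoyl member and of 14.9 kcal/mol for the hydrogen member, a gap of 1.8 kcal/mol with the carbamoyl member as the lower. In a conductor-like polarizable continuum model of acetonitrile the barrier is 14.6 kcal/mol for the carbamoyl member and 12.3 kcal/mol for the hydrogen member; between the two lies a gap of 2.3 kcal/mol, the hydrogen member being the lower. The change from the gas phase to the conductor-like model of acetonitrile moves the carbamoyl member's barrier by +1.5 kcal/mol and the hydrogen member's by -2.6 kcal/mol; the hydrogen member's barrier less the carbamoyl member's makes a gap of +1.8 kcal/mol before the change and of -2.3 kcal/mol after, a move of 4.1 kcal/mol. Across 539 counted pairs of 397 reactions in this class, the median size of a barrier's move is 1.7 kcal/mol, that of a gap's move 0.5 kcal/mol; 1.3 kcal/mol or less holds for eight of ten gaps; the order that is called in the gas phase, in 380 pairs, stands in the conductor-like model of acetonitrile in 320, is turned round in 3 and is too close to call in 57; this pair is among those counted. As for a further pair of this class, the gap in the gas phase carries over to the conductor-like model of acetonitrile as it is, within 1.3 kcal/mol in eight cases of ten; the barriers themselves move at least twice as far: 1.7 kcal/mol in the median against 0.5 kcal/mol; the 1.3 kcal/mol comes from the spread of the gaps' moves and holds nothing of the error of the continuum model. The gap of this pair moves by 4.1 kcal/mol, which lies beyond the 1.3 kcal/mol of eight in ten; the pair's order turns: the carbamoyl member has the lower barrier in the gas phase, the hydrogen member in the conductor-like model of acetonitrile.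

How often such an estimate holds was counted on some computed cases of the class; for further cases it may hold less often.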